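The one molecule carries a cyclobutyl group on its ketone carbon, and the other carries a methyl group on one end of its triple bond: `C1CC([C:8]([CH:1]=[C:3]=[O:5])=[O:4])C1.C[C:2]#[CH:9]>>C[c:2]1[o:4][c:8](C2CCC2)[cH:1][c:3](=[O:5])[cH:9]1`. The step drawn here, read from left to right, is a [4+2] cycloaddition of an alpha-oxoketene with an alkyne to a 4H-pyran-4-one.

What stands at each reacting atom of the alpha-oxoketene? C8 is the ketone carbon, doubly bonded to O4 and bearing the cyclobutyl group. C8 is joined to C1, which carries one hydrogen and is doubly bonded to C3, the ketene carbon, and C3 is doubly bonded to O5.

And in the alkyne, propyne? C2 carries the methyl group, C9 carries one hydrogen, and a triple bond joins the two.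

What is the product? It is a pyranone whose six-membered ring holds one oxygen and five carbons. Its ring runs O4, C2, C9, C3, C1, C8 and back to O4, with O5 as the ketone oxygen on C3.

Which bonds are new, and which are gone? O4-C2 forms between the ketone oxygen and the methyl-bearing end of the alkyne. C3-C9 forms between the ketene carbon and the hydrogen-bearing end. No bond between two atoms is gone. O4-C8 drops to a single bond, C8-C1 rises to a double bond, C1-C3 drops to a single bond, and C2-C9 drops to a double bond.

The comparison is of electronic energies in the gas phase; by reaction energy is meant the difference between the separate, relaxed molecules of the two sides; both levels are run on one set of geometries, from B3LYP-D3(BJ)/def2-SVP. From B3LYP-D3(BJ)/def2-SVP to B3LYP-D3(BJ)/def2-TZVP this step's reaction energy goes from -64.1 kcal/mol to -56.3 kcal/mol: the reaction energy shifts by +7.8 kcal/mol. Over 277 counted steps of this class, the median shift is +7.7 kcal/mol, with eight of ten between +7.0 kcal/mol and +8.8 kcal/mol; this step, one of those counted, lies inside that span. For a further step of this class, add 7.7 kcal/mol to the value at B3LYP-D3(BJ)/def2-SVP, and the result estimates that step's reaction energy at B3LYP-D3(BJ)/def2-TZVP, with a margin of 1.1 kcal/mol (how far that span reaches from its median); such a margin covers the move from one level to the other and says nothing of the error left at the second. Applied to this step, the rule turns -64.1 kcal/mol into -56.4 kcal/mol (plus 7.7 kcal/mol); the calculation at B3LYP-D3(BJ)/def2-TZVP has -56.3 kcal/mol, 0.1 kcal/mol away, inside the margin.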